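At the reactant end of the path, before any bond has started to change, the molecule is a single seven-membered ring of six carbons and one sulfur. The reaction as drawn is `C[C:4]1=[CH:2][CH2:9][S:3](=O)(=O)[CH2:6][CH:10]=[C:5]1c1ccccn1>>C/[C:4]([CH:2]=[CH2:9])=[C:5](\c1ccccn1)[CH:10]=[CH2:6].O=[S:3]=O`. The sulfur atom S3 carries two oxygens and is bonded to two ring methylene carbons, C9 and C6. Going around the ring from C9, the atoms run C2, C4, C5, C10 and C6, then back to S3. The bonds C2-C4 and C5-C10 are drawn double, and the single bond C4-C5 joins them, so the carbons C2, C4, C5 and C10 make up a diene inside the ring. The step drawn here, read from left to right, is a cheletropic loss of sulfur dioxide from a 2,7-dihydrothiepine 1,1-dioxide to a hexa-1,3,5-triene whose middle double bond is cis along the chain. In the triene that forms, the chain runs cis through the middle double bond, so the two other groups on that bond, one of them a methyl group, stand cis to each other; whether the bond is labelled E or Z depends only on the priority ranks of its groups. Two bonds break in this step: C9-S3 and C6-S3. Each joins the sulfur to a methylene carbon, and S3 departs with its two oxygens as sulfur dioxide, `O=[S:3]=O`. No new bond joins two atoms that were unbonded in the ring. The six ring carbons stay linked as one open chain, running C9, C2, C4, C5, C10, C6, and this chain is the triene `[CH2:9]=[CH:2]/[C:4](C)=[C:5](\[CH:10]=[CH2:6])c1ccccn1`. Along it, C9-C2 rises to a double bond, C4-C5 rises to a double bond and C10-C6 rises to a double bond. In the same step, C2-C4 drops to a single bond and C5-C10 drops to a single bond. The substituents stand on the inner carbons of the chain. C4 bears a methyl group. C5 bears a pyridine ring, attached through the ring carbon next to its nitrogen. C2 and C10 each carry one hydrogen and no other group, and C9 and C6 each carry two hydrogens, so neither carbon of a breaking bond bears a substituent. The methyl group stands two ring bonds from C9, and the pyridine ring stands two ring bonds from C6. The two breaking bonds therefore differ, as drawn, in which of these groups lies at that position. Both groups stay on their carbons in the triene, on the two atoms of C4-C5. How far a bond has come means the share that it has made of its change in Wiberg bond order between the path's two ends; energies are electronic, at B3LYP-D3(BJ)/def2-SVP, in the gas phase, counted from the minimum at the reactant end of the path. The barrier comes to 23.2 kcal/mol, the reaction energy to +17.7 kcal/mol. The saddle point has C9-S3 at 2.34 Å (bond order 0.28) and C6-S3 at 2.49 Å (bond order 0.21). The 106 steps of its class, computed alike, have a median of 64% for how far the two breaking bonds have come at the saddle point, and eight of ten lie between 59% and 67%; here it is 68% on the mean: this step lies at the upper edge of that span, within a point of its end. Halved at the median of their reaction energies, +12.3 kcal/mol, these steps show a median of 63% at the saddle points of the less uphill half and of 65% in the other half: 2 points apart, the less uphill half the less far along, but step by step the tie is weak (a correlation of +0.47 between reaction energy and progress; under +0.50): in this class the two halves do not part clearly; this step is of the more uphill half. Its class beside two others computed alike, in the order of their median reaction energies; each gives that median and the median of how far the bonds have come at the saddle points: a 1,3-dipolar cycloaddition of an azomethine ylide to an alkene, 263 steps: -43.1 kcal/mol, 26%; a 1,4-shift of a hydrogen from the syn alkyl group of a carbonyl oxide to its end oxygen, 54 steps: -17.3 kcal/mol, 44%; this step's class, 106 steps: +12.3 kcal/mol, 64%. Within 5 points of the median of this step's class: there lie eight of ten or more of its steps, and so much a next step of the class has to allow for. On the same geometries the more reliable ωB97M-V/def2-TZVP gives this step a barrier of 40.3 kcal/mol and a reaction energy of +26.6 kcal/mol. At ωB97M-V/def2-TZVP the median reaction energy for this step's class would be about +22 kcal/mol in place of +12.3 kcal/mol. At ωB97M-V/def2-TZVP the median reaction energy for the 1,3-dipolar cycloaddition of an azomethine ylide to an alkene would be about -52 kcal/mol in place of -43.1 kcal/mol.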